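Bonds to make and break, by label, in `C[C:7](=O)[O:4]/[CH:5]=[N:8]/c1ccco1>>C[C:7](=O)[N:8](c1ccco1)[CH:5]=[O:4]`: N8-C7 forms, O4-C7 breaks. The step drawn here, read from left to right, is a Mumm rearrangement.

Left side: the reacting part of the reactant is an open chain. O4 carries the acetyl group through C7 and is joined to C5 on its other side. C5 bears one hydrogen and is double-bonded to N8. N8 has one further neighbour, a carbon of the furan ring, the one next to the ring oxygen. The furan is a five-membered ring with one oxygen. N8 has two neighbours here and carries no hydrogen. C7 bears a methyl group and a carbonyl oxygen besides O4.

Right side: the product is an imide. N8 has three neighbours, the furan carbon, C7 and C5, and an acetyl group and a formyl group share that one nitrogen. C7 passes from O4 to N8. O4 and N8 are neighbours of C5 on both sides, so the acetyl group ends up on the other neighbour of the same carbon. C5-O4 rises to a double bond, which is the carbonyl of the formyl group, with the hydrogen on C5. C5-N8 drops to a single bond.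

A reaction energy is the difference between the reactant and the product, each at its lowest located minimum; the energies are electronic, in the gas phase; both levels are run on one set of geometries, from B3LYP-D3(BJ)/def2-SVP. At B3LYP-D3(BJ)/def2-SVP this step's reaction energy is -11.6 kcal/mol; at ωB97M-V/def2-TZVP it is -11.0 kcal/mol; the shift is +0.6 kcal/mol. Among the 147 steps counted for this class, the shift has its median at +2.3 kcal/mol; +1.5 kcal/mol to +3.1 kcal/mol holds eight of ten; this step, one of those counted, lies under that span. On a further step of the class, its reaction energy at B3LYP-D3(BJ)/def2-SVP plus 2.3 kcal/mol stands for the one at ωB97M-V/def2-TZVP; 0.8 kcal/mol is the margin, as far as that span reaches from the median; such a margin covers the move from one level to the other and says nothing of the error left at the second. On this step: -11.6 kcal/mol plus 2.3 kcal/mol gives -9.3 kcal/mol; the calculation at ωB97M-V/def2-TZVP has -11.0 kcal/mol, a gap of 1.7 kcal/mol, outside the margin.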